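`CC(N)(C[CH:9](C)C)[C:7](O)=[O:3]`

Which bonds have to be made and broken among C7, C9, O3 and H9 in this step, `CC(N)(C[CH:9](C)C)[C:7](O)=[O:3]>>CC1(N)C[C:9](C)(C)[C:7]1(O)[OH:3]`?

By its class are meant the steps of two public data sets, computed anew, that share its pattern of bonds formed, broken and changed in order between the same elements.

What is the starting molecule? It is an amino acid with an open carbon chain. Its alpha carbon carries a methyl group, an amino group, a methylene group and the carboxyl carbon C7. The methylene group is bonded to C9, a tertiary carbon that bears two methyl groups and the hydrogen H9. C7 bears a hydroxyl group and the doubly bonded oxygen O3, and it has no hydrogen of its own. As drawn, the path from C9 to C7 runs through the methylene carbon and the alpha carbon.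

What happens to each bond? C9-H9 breaks, and H9 ends up on O3, where O3-H9 forms. C9-C7 forms, a new carbon-carbon bond between the tertiary carbon and the carboxyl carbon. C7-O3 drops to a single bond. The hydroxyl group on C7, the methyl groups on C9 and the amino group on the alpha carbon stay as they are.

What do the reacting atoms form at the saddle point? C7, O3, H9 and C9 form a ring of four atoms there.

What is new in the product? A cyclobutane ring, closed by C9-C7, contains C7, C9, the methylene carbon and the alpha carbon. C7 now bears two hydroxyl groups, and C9 is a quaternary carbon with its two methyl groups.

Both barriers are electronic energies in the gas phase, counted from the minimum at the reactant end of the path, on geometries from B3LYP-D3(BJ)/def2-SVP.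

This step's barrier is 89.1 kcal/mol at M06-2X/def2-TZVP and 88.8 kcal/mol at ωB97M-V/def2-TZVP: it moves by -0.3 kcal/mol.

The 95 steps of its class computed alike show -0.4 kcal/mol in the median for that change, eight of ten between -1.8 kcal/mol and +0.6 kcal/mol: this step lies inside that span.

Between M06-2X/def2-TZVP and ωB97M-V/def2-TZVP the class's median move is small, -0.4 kcal/mol: on a next step of this class computed alike it is the allowance that counts: 1.4 kcal/mol around the barrier at M06-2X/def2-TZVP with the median added, as in eight of ten or more of these steps.

On this step itself 89.1 kcal/mol with the median added gives 88.7 kcal/mol, 0.1 kcal/mol from the 88.8 kcal/mol at ωB97M-V/def2-TZVP: within that allowance; without the median added the miss is 0.3 kcal/mol; this step is one of the 95 steps counted.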